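What catches the forecaster's eye first in `FC(F)(F)[C@H]1C[C@H:5]2[CH:4]=[N:9][C@@H:1]1[N:7]=[N:8]2>>FC(F)(F)[C@H]1C[CH:5]=[CH:4][N:9]=[CH:1]1.[N:8]#[N:7]`? The forecaster thought that the two carbon-nitrogen bonds to N7 and N8 should be unequal. The step drawn here, read from left to right, is a retro-Diels-Alder loss of dinitrogen from the bicyclic adduct of an azine and an alkene.

Before that thought can be tested, what do the drawn structures settle on their own? C5-N8 and N7-C1 break, and N7 and N8 leave as dinitrogen. N8-N7 rises to a triple bond. In the ring left behind, C5-C4 rises to a double bond, C1-N9 rises to a double bond and N9-C4 drops to a single bond. That ring has six members, and the trifluoromethyl group stands on one of its saturated carbons. In the bicycle, C1 stands between N7 and the ring nitrogen N9, while C5 is joined to C4, to a ring methylene and to N8. Three things have to be known about the passage from one side to the other: how long the two breaking bonds are at the transition state, where that transition state lies on the path, and how high the barrier is.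

The forecaster reasoned that the lone pair on N9 should feed into C1 as N7-C1 stretches. It thought that this would make the stretch cheap. The forecaster reasoned that C5 would get no such help, so C5-N8 should stay the shorter bond. The forecaster judged that the azo bond should have only partly tightened at the transition state, and that the new diene should be only partly formed. A central transition state was expected from this. The forecaster judged that the bicycle would need a thermal push. It reasoned that the help at C1 and the conjugation gained in the product ring should lower the barrier relative to saturated analogues.

Before any height can be named, the convention has to be fixed: the level is ωB97M-V/def2-TZVP//B3LYP-D3(BJ)/def2-SVP in the gas phase and the energies are given in free energy (harmonic, 1 atm), unless something else is named; a barrier is counted from the minimum at the reactant end of the path. What does the step as a whole come to? The calculation arrives at a reaction energy in free energy (harmonic, 1 atm) between the minima at the two ends of the path at ωB97M-V/def2-TZVP//B3LYP-D3(BJ)/def2-SVP in the gas phase that comes to -43.9 kcal/mol. Does a surrounding medium matter for the climb? Going from the gas phase to the SMD (solvation model based on density) continuum model of toluene at B3LYP-D3(BJ)/def2-SVP, in electronic energy, raises the barrier, counted from the reactant at its lowest located minimum, by 1.3 kcal/mol. Going from the gas phase to the SMD (solvation model based on density) continuum model of acetonitrile at B3LYP-D3(BJ)/def2-SVP, in electronic energy, raises the barrier, counted from the reactant at its lowest located minimum, by 2.5 kcal/mol. And how much hangs on the choice of functional? The barrier in free energy (harmonic, 1 atm) above the minimum at the reactant end of the path in the gas phase, always with the saddle point and the minima on both sides as optimised at B3LYP-D3(BJ)/def2-SVP, comes to 5.1 kcal/mol at B3LYP-D3(BJ)/def2-SVP, 5.0 kcal/mol at B3LYP-D3(BJ)/6-31G(d), 8.8 kcal/mol at PBE0-D3(BJ)/def2-SVP, 8.6 kcal/mol at ωB97X-D/def2-TZVP and 8.4 kcal/mol at ωB97M-V/def2-TZVP. The blind forecast of 27.0 kcal/mol for the barrier in free energy (harmonic, 1 atm) above the minimum at the reactant end of the path at ωB97M-V/def2-TZVP//B3LYP-D3(BJ)/def2-SVP in the gas phase was 18.6 kcal/mol too high.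

Is there a genuine saddle point between the two ends? The optimised structure has a single imaginary frequency of 505i cm-1, and the path runs in one stage.

Now the two bonds, starting from the bicycle, which has C5-N8 at 1.51 Å at the reactant end of the path and N7-C1 at 1.51 Å. The saddle point has C5-N8 at 1.85 Å at the transition state; the forecast of 1.95 Å for C5-N8 was 0.10 Å too long, which counts as a hit. Its partner comes out with N7-C1 at 1.80 Å. The forecast of 2.20 Å for N7-C1 was 0.40 Å too long. Set side by side, C5-N8 at the transition state, 1.85 Å, is longer than N7-C1, 1.80 Å.

Lengths alone leave open where the saddle point lies, and bond orders are the next thing to ask for. One definition comes with them: by bond order is meant the Wiberg bond order in the IAO basis, by charge the IAO charge, at B3LYP-D3(BJ)/def2-SVP. For the breaking pair, the calculation finds a C5-N8 bond order of 0.56 at the transition state and an N7-C1 bond order of 0.59. What of the remaining bonds at that point? The structure has a C5-C4 bond order of 1.25, a C1-N9 bond order of 1.28 and an N8-N7 bond order of 2.34, next to an N9-C4 bond order of 1.57. How does the motion over the saddle divide between the breaking pair? C5-N8 makes up 56% of the stretching of the two breaking bonds in the imaginary mode, and N7-C1 makes up 44% of the stretching of the two breaking bonds in the imaginary mode. The step has a synchronicity of 0.96 at the transition state, and at the transition state, C5-N8 and N7-C1 are about equally far along. How far has each come? C5-N8 has covered 40% of the way to its product bond order at the transition state, and N7-C1 has covered 37% of the way to its product bond order. On average the two breaking bonds stand at 38% of their change in bond order. The blind forecast that the transition state would be central does not hold: the transition state is early.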